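`C[N-:4][N+:9]#[C:5]C(F)(F)F.Fc1cccc([CH:6]=[O:8])c1`

Two groups flank the chain N4-N9-C5 in `C[N-:4][N+:9]#[C:5]C(F)(F)F`: a methyl group sits on N4, which carries the formal negative charge, and a trifluoromethyl group sits on C5, two atoms along from it, with the formal positive charge on N9 in between. The partner `[O:8]=[CH:6]c1cccc(F)c1` is an aldehyde. Its carbon C6 bears one hydrogen and a phenyl ring with a fluorine in the meta position, and C6 is doubly bonded to O8. The reaction as drawn is `C[N-:4][N+:9]#[C:5]C(F)(F)F.Fc1cccc([CH:6]=[O:8])c1>>C[N:4]1[N:9]=[C:5](C(F)(F)F)[O:8][C@H:6]1c1cccc(F)c1`. As drawn, from left to right, this step is a 1,3-dipolar cycloaddition of a nitrile imine to a carbonyl group. Two bonds form, C5-O8 and N4-C6, and the five-membered ring of the product contains N4, N9, C5, O8 and C6. In that ring, O8-C6 drops to a single bond, and C5-N9 drops from a triple to a double bond.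

How high is the saddle point between these structures, and what becomes of that height as the kind of energy changes? Unless something else is named, barriers are counted from the separated molecules and given in electronic energy, in the gas phase, at ωB97M-V/def2-TZVP//B3LYP-D3(BJ)/def2-SVP. The calculation places the saddle point at an 8.2 kcal/mol barrier above the separated molecules, in electronic energy at ωB97M-V/def2-TZVP//B3LYP-D3(BJ)/def2-SVP in the gas phase. The first correction is the zero-point energy, and with it the saddle point stands at an 8.9 kcal/mol barrier above the separated molecules, in electronic energy with zero-point energy at ωB97M-V/def2-TZVP//B3LYP-D3(BJ)/def2-SVP in the gas phase. Going from electronic energy to electronic energy with zero-point energy at B3LYP-D3(BJ)/def2-SVP in the gas phase moves the barrier, counted from the separated molecules, by 0.7 kcal/mol: the two values count as about the same.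

The enthalpy of activation is the enthalpy of the transition state minus the enthalpy of the separated molecules at the same temperature. This quantity appears as an 8.6 kcal/mol barrier above the separated molecules, in enthalpy at ωB97M-V/def2-TZVP//B3LYP-D3(BJ)/def2-SVP in the gas phase. Going from electronic energy to enthalpy at B3LYP-D3(BJ)/def2-SVP in the gas phase moves the barrier, counted from the separated molecules, by 0.4 kcal/mol: the two values count as about the same.

Free energy is the next kind, and here the saddle point stands at a 22.5 kcal/mol barrier above the separated molecules, in free energy (harmonic, 1 atm) at ωB97M-V/def2-TZVP//B3LYP-D3(BJ)/def2-SVP in the gas phase. Going from electronic energy to free energy (harmonic, 1 atm) at B3LYP-D3(BJ)/def2-SVP in the gas phase raises the barrier, counted from the separated molecules, by 14.3 kcal/mol. The treatment of the low modes is the next setting, and it yields a 23.4 kcal/mol barrier above the separated molecules, in free energy (low modes after Grimme, 1 atm) at ωB97M-V/def2-TZVP//B3LYP-D3(BJ)/def2-SVP in the gas phase. Going from electronic energy to free energy (low modes after Grimme, 1 atm) at B3LYP-D3(BJ)/def2-SVP in the gas phase raises the barrier, counted from the separated molecules, by 15.2 kcal/mol.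

The standard state remains. With the harmonic treatment, the calculation reports a 20.6 kcal/mol barrier above the separated molecules, in free energy (harmonic, 1 M) at ωB97M-V/def2-TZVP//B3LYP-D3(BJ)/def2-SVP in the gas phase. With the low modes after Grimme, the same saddle point stands at a 21.5 kcal/mol barrier above the separated molecules, in free energy (low modes after Grimme, 1 M) at ωB97M-V/def2-TZVP//B3LYP-D3(BJ)/def2-SVP in the gas phase.

The step has a -40.7 kcal/mol reaction energy between the minima at the two ends of the path, in electronic energy at B3LYP-D3(BJ)/def2-SVP in the gas phase. The step shows a -49.5 kcal/mol reaction energy between the minima at the two ends of the path, in electronic energy at ωB97M-V/def2-TZVP//B3LYP-D3(BJ)/def2-SVP in the gas phase.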